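The reaction as drawn is `C[C:3]#[N+:9][CH2-:8].C[C:1](C)=[CH:4]OC(F)(F)F>>C[C:3]1=[N:9][CH2:8][C@@H:4](OC(F)(F)F)[C:1]1(C)C`. One partner, `[CH2-:8][N+:9]#[C:3]C`, has a methyl group on C3 and a methylene end at C8, with N9 between them. As drawn, C3 is triply bonded to N9, and the product keeps a double bond between these two atoms. The other partner is an alkene, `C[C:1](C)=[CH:4]OC(F)(F)F` in one member and `C[C:1](C)=[CH:4]C(F)(F)F` in the other. Both alkenes carry two methyl groups on C1. They part only at C4, which bears the trifluoromethoxy group in one member and the trifluoromethyl group in the other.

Two new bonds join the partners, C3-C1 and C8-C4, and C1-C4 drops to a single bond. The product `CC1=NC[C@@H](OC(F)(F)F)C1(C)C` has a five-membered ring. The changed group therefore stands on an atom that gains a bond, and the two methyl groups stand on its neighbour.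

What should that change do to the barrier? The forecaster reasoned that the dipole would react through a high-lying filled orbital. It reasoned that an alkene with a lowered empty orbital would speed the reaction. The trifluoromethyl group should pull that orbital down, with no lone pair to give back. The forecaster argued that the oxygen of the trifluoromethoxy group would still donate its lone pairs to the double bond and push that orbital up. The forecaster thought that the fluorines would weaken this donation, and that it would still work against the dipole. The forecaster expected the trifluoromethyl member to have the lower barrier and named a size for the gap between the two.

Unless the sentence names something else, read every energy as electronic energy at ωB97M-V/def2-TZVP on geometries from B3LYP-D3(BJ)/def2-SVP in the gas phase and every barrier as measured from the complex of the two partners. The blind forecast that the trifluoromethyl member would have the lower barrier holds: the barrier in electronic energy above the complex of the two partners at ωB97M-V/def2-TZVP//B3LYP-D3(BJ)/def2-SVP in the gas phase for the trifluoromethyl member, 9.0 kcal/mol, is lower than that for the trifluoromethoxy member, 12.8 kcal/mol. On the size of the gap, the blind forecast of 3.0 kcal/mol for the gap by which the trifluoromethyl member would lie below the other, both barriers taken in electronic energy above the complex of the two partners at ωB97M-V/def2-TZVP//B3LYP-D3(BJ)/def2-SVP in the gas phase, came out 0.8 kcal/mol too small, which counts as a hit.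

How do the two members stand in the calculation? Going from one to the other, the barrier in electronic energy above the complex of the two partners at ωB97M-V/def2-TZVP//B3LYP-D3(BJ)/def2-SVP in the gas phase of the trifluoromethoxy member lies 3.8 kcal/mol above that of the trifluoromethyl member.

What do the two transition states look like? The bond orders are of Wiberg's kind, in the IAO basis and the charges are IAO charges, at B3LYP-D3(BJ)/def2-SVP. The transition state is early in both members.

The changed group stands on C4. The next bond to ask about is C8-C4, the one that closes onto that atom. C8-C4 at the transition state of the trifluoromethyl member, 2.61 Å, is longer than that bond at the transition state of the trifluoromethoxy member, 2.48 Å.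

The other new bond, C3-C1, ends on the neighbour of C4. The two members are about the same in the C3-C1 distance, the charge on C3 and the charge on C8, all at the transition state. Taking each member on its own, C3-C1 at the transition state of the trifluoromethoxy member, 2.38 Å, is shorter than C8-C4, 2.48 Å; C3-C1 and C8-C4 are about equally far along at the transition state of the trifluoromethoxy member. In the other member, C3-C1 at the transition state of the trifluoromethyl member, 2.36 Å, is shorter than C8-C4, 2.61 Å.

What charge sits on the two alkene carbons? The charge on C4 at the transition state of the trifluoromethyl member, -0.28 e, is more negative than that at the transition state of the trifluoromethoxy member, -0.04 e. At the neighbouring carbon, the charge on C1 at the transition state of the trifluoromethoxy member, 0.01 e, is more negative than that at the transition state of the trifluoromethyl member, 0.05 e.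

Where does the step end? Both paths close the ring drawn at the start, each with its own group on C4. The reaction energy in electronic energy between the minima at the two ends of the path at ωB97M-V/def2-TZVP//B3LYP-D3(BJ)/def2-SVP in the gas phase for the trifluoromethyl member, -72.5 kcal/mol, and that for the trifluoromethoxy member, -73.4 kcal/mol, are about the same.

Does the barrier go along with the C8-C4 distance at the transition state here?

In this pair the lower barrier in electronic energy above the complex of the two partners at ωB97M-V/def2-TZVP//B3LYP-D3(BJ)/def2-SVP in the gas phase goes with the longer C8-C4 distance at the transition state.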